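The starting molecule is an amidine that carries an isopropenyl group on its imine nitrogen and a methyl and an amino group on the central carbon. The products are acetonitrile and an enamine, isopropenylamine.

`C=[C:9](C)/[N:2]=[C:6](/C)[NH2:3]>>C[C:6]#[N:2].C=[C:9](C)[NH2:3]`

C9-N3 forms, while C9-N2 and C6-N3 break, and the reacting atoms make a ring of four atoms at the transition state. For the far side of the step, at the product end of the path the product molecules lie side by side in one complex.

In e, and in the order reactant end of the path, transition state, product end, the labelled atoms bear these IAO charges, at B3LYP-D3(BJ)/def2-SVP: C9 0.13, 0.21, 0.14; N2 -0.36, -0.38, -0.26; C6 0.28, 0.19, 0.14; N3 -0.49, -0.31, -0.50.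

N3 is the nitrogen of the amino group, bonded to the amidine carbon in the starting molecule and to the isopropenyl carbon in the enamine. For this atom the calculation finds that at the transition state N3 is more positive than at the reactant end of the path, by 0.18 e, and than at the product end, by 0.19 e.

Once more in the order reactant end of the path, transition state, product end, the bonds that change have these Wiberg orders (IAO basis, at B3LYP-D3(BJ)/def2-SVP): C9-N3 0.01, 0.69, 1.12; C9-N2 1.10, 0.52, 0.00; C6-N3 1.19, 0.85, 0.00; C6-N2 1.70, 2.02, 2.88.

C9-N3 joins the amino nitrogen to the substituted carbon of the isopropenyl group, and C6-N3 is the bond that holds the same nitrogen on the amidine carbon. In the computed bond orders, among the bonds that form or break the one furthest along at the transition state is C9-N3, which forms, at 61% of its change in bond order; the one least far along is C6-N3, which breaks, at 28%.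

The synchronicity at the transition state is 0.80: it is counted only over the bonds that form or break (C9-N3, C9-N2 and C6-N3), not over those that only change their order, and 1 would mean that all of them have gone through the same share of their change in bond order.

Reactant end of the path, transition state, product end: in that order, the sum of the Wiberg orders of the changing bonds that end at one atom: N3 (C9-N3 and C6-N3): 1.20, 1.54, 1.12, the transition state's the highest of the three.

Highest at the transition state, by 0.10 or more against both ends, in 97, neither highest nor lowest by that much in 2, lowest in 1: that is how the sum of the orders of an atom's changing bonds stands in every 100 labelled nitrogen and oxygen atoms, in the steps computed for this set as this one was, that have two or more such bonds and are more positive at the transition state than at either end of the path; N3 is among the 97 with the highest sum at the transition state.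

For the passage of the amino group from the amidine carbon to the isopropenyl carbon, the computed path has a barrier of 82.6 kcal/mol in electronic energy above the minimum at the reactant end of the path at ωB97M-V/def2-TZVP//B3LYP-D3(BJ)/def2-SVP in the gas phase.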